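The forecaster saw the two drawn molecules, the list of bonds that change and the setting of the calculation; it saw no energy, no length and no bond order. The structures are these: partner A is `Cl[C:6]1=[CH:2]C[CH:8]=[CH:9]1`, which bears C2, C6, C8 and C9, and partner B is `[CH2:3]=[CH:5][N+](=O)[O-]`, which bears C3 and C5. Partner A is a five-membered carbon ring with two double bonds, C2-C6 and C9-C8, joined through C6-C9, and the chlorine stands on C6. Partner B is an alkene, C5-C3, with the nitro group on C5 and a methylene end at C3. In the product `O=[N+]([O-])[C@@H:5]1[CH2:3][C@@H:8]2[CH:9]=[C:6](Cl)[C@H:2]1C2` the ring carbons C2 and C8 are tied to the alkene carbons. C2-C5 forms and C8-C3 forms, C2-C6 drops to a single bond, C9-C8 drops to a single bond, C5-C3 drops to a single bond, and C6-C9 rises to a double bond. The result is a bridged bicyclic skeleton.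

The forecaster reasoned that the nitro group makes the alkene a strong acceptor and leaves the ring as the donating partner. It reasoned that the chlorine on C6 would slow the addition only slightly. The forecaster argued that the cyclic diene is already shaped for the addition, so that the barrier should come out low. On the geometry, the forecaster thought that the polarisation of the alkene makes the methylene end C3 the terminus that seeks electrons. The bond from C3 to C8 was therefore expected to be the tighter contact at the saddle point, and the bond from C2 to the nitro-bearing C5 was expected to stay clearly longer. The forecaster judged that both new bonds would still be long there and that the diene carbons would only have started to pyramidalise, so that the transition state should lie early.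

In the calculation the reacting atoms form a ring of six atoms in an endo arrangement, and the path runs in one stage. The optimised saddle point has a C2-C5 distance of 2.38 Å at the transition state. On this contact, the forecast of 2.48 Å for C2-C5 was 0.10 Å too long, which counts as a hit. The other new bond appears with a C8-C3 distance of 2.10 Å. The forecast of 2.08 Å for C8-C3 was 0.02 Å too short, which counts as a hit. At the far end of the reaction the optimised structure shows a C2-C5 distance of 1.57 Å at the product end of the path and a C8-C3 distance of 1.57 Å.

The next question is how high the saddle point lies. For the energies, the level is ωB97M-V/def2-TZVP//B3LYP-D3(BJ)/def2-SVP in the gas phase and the energies are given in electronic energy, unless something else is named; a barrier is counted from the separated molecules. The geometry level by itself yields a 5.5 kcal/mol barrier in electronic energy above the separated molecules at B3LYP-D3(BJ)/def2-SVP in the gas phase. The refined energy amounts to an 11.7 kcal/mol barrier in electronic energy above the separated molecules at ωB97M-V/def2-TZVP//B3LYP-D3(BJ)/def2-SVP in the gas phase. As to this height, the blind forecast of 13.0 kcal/mol for the barrier in electronic energy above the separated molecules at ωB97M-V/def2-TZVP//B3LYP-D3(BJ)/def2-SVP in the gas phase was 1.3 kcal/mol too high, which counts as a hit.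

What remains is the place of the saddle point between the two ends. For the electronic analysis, the charges are IAO charges and the bond orders are of Wiberg's kind, in the IAO basis, at B3LYP-D3(BJ)/def2-SVP. By this measure C2-C5 stands at 28% of its change in bond order at the transition state, and C8-C3 stands at 44% of its change in bond order. Over both contacts, the two forming bonds have made 36% of their change in bond order on average. Regarding the position, the blind forecast that the transition state would be early holds: the saddle point is early.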